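`N#C[c:2]1[cH:5][cH:4]o[cH:8]1.C=C[CH:7]=[O:1]`

Two bonds have to be made: C8-C7 forms between a furan ring carbon and an aldehyde carbon, and C4-O1 forms between a second furan ring carbon and the aldehyde oxygen. No bond breaks outright. Four other bonds change order in the same step: C7-O1 drops to a single bond, C8-C2 and C5-C4 each drop to a single bond, and C2-C5 rises to a double bond. The furan is `N#C[c:2]1[cH:5][cH:4]o[cH:8]1`, a five-membered ring that runs from its oxygen through C8, C2, C5 and C4 and back to the oxygen. C8 and C4 are the two carbons bonded to that oxygen, and each carries one hydrogen. C5 also carries one hydrogen, while C2 carries the cyano group, which therefore stands next to C8. The aldehyde is acrolein, `C=C[CH:7]=[O:1]`: C7 is its carbonyl carbon, doubly bonded to O1, and carries one hydrogen and a vinyl group. That vinyl group thus stands directly on a reacting atom, and its own carbon-carbon double bond stays as drawn. The reacting atoms C8, C7, O1, C4, C5 and C2 form a ring of six atoms at the transition state, on the endo approach. The product is the bicycle `C=C[C@H:7]1[C@@H:8]2O[C@@H:4]([CH:5]=[C:2]2C#N)[O:1]1`, with C8 and C4 as its bridgeheads. Three bridges join them: the furan oxygen alone, the pair C2 and C5, and the pair C7 and O1. The cyano group remains on C2, now an alkene carbon beside the bridgehead C8. The vinyl group remains on C7, now a saturated carbon that also carries one hydrogen. C4 carries two oxygens, the furan oxygen and O1, so it is an acetal carbon. This reaction's class has a card, which rests on 33 reactions of our own computing; each is, as drawn, a hetero-Diels-Alder reaction of a diene with a heterodienophile, and has a path that joins its two ends; all of them are computed here along the path that takes the endo approach, and pair a furan with an aliphatic aldehyde. The level is ωB97M-V/def2-TZVP//B3LYP-D3(BJ)/def2-SVP in the gas phase, the energies are electronic, and a barrier counts from the separated molecules. On the card the middle eight tenths of the barriers run from 14.3 kcal/mol to 28.6 kcal/mol, around a median of 26.1 kcal/mol. As an estimate for a member left out, the median of the others has a mean absolute error of 4.6 kcal/mol; for 42% of the members it lies within two kcal/mol. Made without this reaction, the estimate is 26.1 kcal/mol. Its calculated barrier is 27.9 kcal/mol. Against the card's middle eight tenths this barrier lies inside the span. The estimate missed by 1.8 kcal/mol, too low; that is smaller than the card's mean error of 4.6 kcal/mol. At the saddle point, C8-C7: between 1.83 Å and 1.95 Å in eight of ten of the card's reactions, 1.87 Å by the card's estimate, 1.91 Å in the calculation; C4-O1: between 1.90 Å and 2.07 Å in eight of ten of the card's reactions, 1.98 Å by the card's estimate, 1.92 Å in the calculation. By how far its bonds have changed, this is a central transition state.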